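`C[c:2]1[n:7][n:9][cH:4][n:5][n:11]1.[CH:1]#[CH:10]>>C[C@@:2]12[N:7]=[N:9][C@@H:4]([N:5]=[N:11]1)[CH:10]=[CH:1]2`

`C[c:2]1[n:7][n:9][cH:4][n:5][n:11]1.CC(C)[C:10]#[CH:1]>>CC(C)[C:10]1=[CH:1][C@@:2]2(C)[N:7]=[N:9][C@@H:4]1[N:5]=[N:11]2`

One class holds both reactions shown: taken from left to right as drawn, either one is a Diels-Alder reaction of an azine with an alkyne.

Both the hydrogen member and the isopropyl member start from the same ring on the left-hand side: six atoms in the order C2, N7, N9, C4, N5, N11, with a methyl group on C2 and a hydrogen on C4. The second molecule on that side is an alkyne in each case, with the triple bond C1-C10 and a hydrogen on C1. On the right-hand side of each reaction stands one molecule, a bicycle: C2 and C4 are linked by three bridges of two atoms each, N7-N9, N11-N5 and C1-C10. Two bonds are new, C2-C1 and C4-C10. No pair of bonded atoms comes apart, but C2-N7, C2-N11, N5-C4 and N9-C4 drop to single bonds, N7-N9 and N11-N5 rise to double bonds, and C1-C10 drops from a triple to a double bond. The one group that changes from member to member sits on C10: a hydrogen in the hydrogen member, an isopropyl group in the isopropyl member. On both sides it stands directly on an atom whose bonds change, and on the right-hand side C10 is bonded to C4 and C1.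

At neither level is a structure relaxed again: reactants and products stand as optimised at B3LYP-D3(BJ)/def2-SVP; for both members the reaction energy is taken between the separate, relaxed molecules of the two sides, right-hand side less left-hand side; which member has the lower, that is the more negative, reaction energy is said only for differences above 1.0 kcal/mol; neither the kind of energy nor the medium changes: each number is an electronic reaction energy in the gas phase.

At M06-2X/def2-TZVP the hydrogen member shows a reaction energy of -38.7 kcal/mol, the isopropyl member one of -37.1 kcal/mol; the two differ by 1.6 kcal/mol, with the hydrogen member the lower.

The hydrogen member's reaction energy at ωB97M-V/def2-TZVP amounts to -40.6 kcal/mol, the isopropyl member's to -40.0 kcal/mol: too close to call, the difference being 0.6 kcal/mol.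

The isopropyl member's reaction energy less the hydrogen member's equals the energy of an exchange on paper, in which the isopropyl member's reaction runs forwards and the hydrogen member's backwards.

On going from M06-2X/def2-TZVP to ωB97M-V/def2-TZVP the reaction energy of the hydrogen member shifts by -1.9 kcal/mol, the one of the isopropyl member by -2.9 kcal/mol; that takes the difference from +1.6 kcal/mol to +0.6 kcal/mol: a change of 1.0 kcal/mol.

Within the class (100 counted pairs from 84 reactions), a reaction energy shifts by 3.1 kcal/mol in the median, a difference by 0.7 kcal/mol (sizes only); eight in ten differences change by 1.0 kcal/mol at most; of 82 pairs with a lower member at M06-2X/def2-TZVP, that member is still the lower at ωB97M-V/def2-TZVP in 74, the other one in none, and the call is too close in 8; this pair is one of the pairs counted for the class.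

If a pair is a new one of this class, take the difference as it stands at M06-2X/def2-TZVP and use that value at ωB97M-V/def2-TZVP: eight pairs out of ten stay within 1.0 kcal/mol; of the 82 ranked pairs the ranking survives in 74; single reaction energies are shifted at least twice as much, 3.1 kcal/mol against 0.7 kcal/mol in the median; agreement between the two settings is counted; the accuracy of either level is a separate matter.

This pair's own difference changes by 1.0 kcal/mol between the two settings, within the rule's 1.0 kcal/mol; and a ranking is possible at M06-2X/def2-TZVP (the hydrogen member lower) but not at ωB97M-V/def2-TZVP.

How often such an estimate holds was counted on some computed cases of the class; for further cases it may hold less often.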